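`O=[c:1]1[o:5][c:6](C(F)(F)F)[n:7][n:8]1C1CC1`

A trifluoromethyl group sits on C6 of the ring and a cyclopropyl group on N8, while C1, between O5 and N8, carries a carbonyl oxygen. The reactant `O=c1oc(C(F)(F)F)nn1C1CC1` is a five-membered ring. The step as drawn runs `O=[c:1]1[o:5][c:6](C(F)(F)F)[n:7][n:8]1C1CC1>>O=[C:1]=[O:5].FC(F)(F)[C:6]#[N+:7][N-:8]C1CC1`. As drawn, from left to right, this step is a loss of carbon dioxide from a 1,3,4-oxadiazol-2(3H)-one to a nitrile imine. The bonds C6-O5 and N8-C1 break, C1-O5 rises to a double bond, and C6-N7 rises to a triple bond.

From the structures one would expect that tearing open this well-stabilized ring should cost real energy. The forecaster reasoned that carbon dioxide would recover a large share of that cost. The nitrile imine was expected to be a high-energy dipole with separated formal charges. The forecaster concluded that the step should end uphill in the gas phase. The forecaster thought that the trifluoromethyl group on C6 would destabilize the positive carbon end of the dipole and raise the barrier slightly. The cyclopropyl group on N8 was expected to spread the negative charge and partly compensate, but the premise is mistaken, as cyclopropyl is chiefly a donor and does little to delocalize a negative charge.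

What follows is electronic energy at ωB97M-V/def2-TZVP on geometries from B3LYP-D3(BJ)/def2-SVP in the gas phase, with each barrier counted from the reactant at its lowest located minimum, wherever nothing else is named. How high is the saddle point? The calculation finds a barrier of 68.2 kcal/mol above the reactant at its lowest located minimum, in electronic energy at ωB97M-V/def2-TZVP//B3LYP-D3(BJ)/def2-SVP in the gas phase. The blind forecast of 39.0 kcal/mol for the barrier in electronic energy above the reactant at its lowest located minimum at ωB97M-V/def2-TZVP//B3LYP-D3(BJ)/def2-SVP in the gas phase was 29.2 kcal/mol too low.

The first correction brings a barrier of 65.0 kcal/mol above the reactant at its lowest located minimum, in electronic energy with zero-point energy at ωB97M-V/def2-TZVP//B3LYP-D3(BJ)/def2-SVP in the gas phase. The next kind of energy yields a barrier of 65.7 kcal/mol above the reactant at its lowest located minimum, in enthalpy at ωB97M-V/def2-TZVP//B3LYP-D3(BJ)/def2-SVP in the gas phase. The free energy of activation is the difference in free energy between the saddle point and the reactant, the quantity that enters the rate constant of transition-state theory. For this step it comes to a barrier of 63.9 kcal/mol above the reactant at its lowest located minimum, in free energy (harmonic, 1 atm) at ωB97M-V/def2-TZVP//B3LYP-D3(BJ)/def2-SVP in the gas phase. A separate treatment of the low modes yields a barrier of 64.3 kcal/mol above the reactant at its lowest located minimum, in free energy (low modes after Grimme, 1 atm) at ωB97M-V/def2-TZVP//B3LYP-D3(BJ)/def2-SVP in the gas phase. A change of standard state leads to a barrier of 63.9 kcal/mol above the reactant at its lowest located minimum, in free energy (harmonic, 1 M) at ωB97M-V/def2-TZVP//B3LYP-D3(BJ)/def2-SVP in the gas phase and a barrier of 64.3 kcal/mol above the reactant at its lowest located minimum, in free energy (low modes after Grimme, 1 M) at ωB97M-V/def2-TZVP//B3LYP-D3(BJ)/def2-SVP in the gas phase.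

The geometries can stay while the level changes. With the saddle point and the minima on both sides kept as optimised at B3LYP-D3(BJ)/def2-SVP, the barrier in electronic energy above the reactant at its lowest located minimum in the gas phase comes to 60.4 kcal/mol at B3LYP-D3(BJ)/def2-SVP, 68.4 kcal/mol at M06-2X/6-311+G(d,p), 66.0 kcal/mol at ωB97X-D/6-311+G(d,p), 69.5 kcal/mol at ωB97X-D/def2-SVP and 68.2 kcal/mol at ωB97M-V/def2-TZVP. Set against B3LYP-D3(BJ)/def2-SVP, M06-2X/6-311+G(d,p)//B3LYP-D3(BJ)/def2-SVP raises the barrier, counted from the reactant at its lowest located minimum, by 8.0 kcal/mol; both barriers are in electronic energy in the gas phase. Set against B3LYP-D3(BJ)/def2-SVP, ωB97X-D/6-311+G(d,p)//B3LYP-D3(BJ)/def2-SVP raises the barrier, counted from the reactant at its lowest located minimum, by 5.6 kcal/mol; both barriers are in electronic energy in the gas phase. Set against B3LYP-D3(BJ)/def2-SVP, ωB97X-D/def2-SVP//B3LYP-D3(BJ)/def2-SVP raises the barrier, counted from the reactant at its lowest located minimum, by 9.1 kcal/mol; both barriers are in electronic energy in the gas phase.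

Solvent enters last. At B3LYP-D3(BJ)/def2-SVP, in electronic energy, the SMD (solvation model based on density) continuum model of acetonitrile in place of the gas phase moves the barrier, counted from the reactant at its lowest located minimum, by 0.4 kcal/mol: the two values count as about the same. At B3LYP-D3(BJ)/def2-SVP, in electronic energy, the SMD (solvation model based on density) continuum model of toluene in place of the gas phase moves the barrier, counted from the reactant at its lowest located minimum, by 0.0 kcal/mol: the two values count as about the same.

The path leads on to the products. The step has a 43.2 kcal/mol reaction energy between the minima at the two ends of the path, in electronic energy at ωB97M-V/def2-TZVP//B3LYP-D3(BJ)/def2-SVP in the gas phase. It also has a 47.1 kcal/mol reaction energy between the separate, relaxed molecules of the two sides, in electronic energy at ωB97M-V/def2-TZVP//B3LYP-D3(BJ)/def2-SVP in the gas phase. The blind forecast of 24.0 kcal/mol for the reaction energy in electronic energy between the separate, relaxed molecules of the two sides at ωB97M-V/def2-TZVP//B3LYP-D3(BJ)/def2-SVP in the gas phase was 23.1 kcal/mol too low.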